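Notes to self, starting with what sits where in `[CH3:5][OH:4].C1CC[C:3](=[O:7])C1>>[CH2:5]=[O:4].C1CC[CH:3]([OH:7])C1`: on the left, C5 is the methyl carbon of methanol with O4 as its hydroxy oxygen, and C3 is the carbonyl carbon of cyclopentanone with O7 as its carbonyl oxygen. As drawn, from left to right, this step is an uncatalysed transfer of two hydrogens from an alcohol to a carbonyl group.

Methanol first. C5 carries three hydrogens, H5 being the one that moves, and its fourth bond goes to O4. O4 carries H4. This molecule has no other heavy atoms, so the two reacting atoms have only each other as heavy neighbours. Neither molecule carries a formal charge.

Now cyclopentanone, a five-membered ring of carbons. C3 is one ring member and bears no hydrogen. A methylene group stands on either side of it, and O7 is double-bonded to it. O7 bears no hydrogen. The other four ring atoms are all methylene groups.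

Two hydrogens change partners, one from carbon to carbon and one from oxygen to oxygen. On the carbon side, H5-C5 breaks and H5-C3 forms. On the oxygen side, O4-H4 breaks and H4-O7 forms. That makes two bonds that form and two that break, all four of them to hydrogen. In the same step, C5-O4 rises to a double bond and C3-O7 drops to a single bond. The ring bonds stay as drawn, and C3 keeps both of its ring neighbours.

The right side is formaldehyde, where C5 now bears two hydrogens and a double bond to O4, and cyclopentanol, where C3 now bears the former H5 and a hydroxy group made of O7 and the former H4.

In this class two molecules meet at the saddle point; level, geometries and harmonic frequencies: B3LYP-D3(BJ)/def2-SVP; ideal gases, 298.15 K, 1 atm each; barriers count from the separated molecules. Added here are the changes in zero-point energy and thermal enthalpy and the entropy term, which is minus the temperature times the change in entropy. 25.9 kcal/mol in electronic energy, 34.6 kcal/mol in free energy: a correction of +8.7 kcal/mol. Two molecules become one unit at the saddle point, so free motion turns into vibration: the entropy term alone comes to +12.0 kcal/mol. Four in five of 91 counted reactions of the class show a correction from +8.9 kcal/mol to +10.4 kcal/mol, median +9.7 kcal/mol; here it lies under that range. Among these reactions a correction of +9.7 kcal/mol brought the electronic barrier to the one in free energy, within a margin of 0.8 kcal/mol, in at least four cases in five. For this reaction the sum is 35.6 kcal/mol, the computed barrier 34.6 kcal/mol: a gap of 1.0 kcal/mol, outside the margin. With the geometries unchanged, a better level, ωB97M-V/def2-TZVP, gives this step an electronic barrier of 34.7 kcal/mol.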